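What sits on the reacting atoms? The diene `[CH2:7]=[CH:6]/[CH:1]=[CH:5]/Cl` carries a chlorine on its terminal carbon C5, and its other end, C7, is a methylene. The inner carbons C1 and C6 hold only hydrogen. The ring ketone `CO[C:2]1=[CH:4]CCC1=O` has five ring atoms and one ring double bond, between C2 and C4. C2 carries a methoxy group and stands next to the carbonyl carbon, while C4 carries a hydrogen and a ring methylene. So C5 and C2 each bear a heteroatom, and C7 and C4 bear none.

Which bonds can form? The two diene ends must join the two ends of the ring double bond, and there are two ways to pair them. In the meta pairing, C7-C2 and C5-C4 form. In the ortho pairing, C7-C4 and C5-C2 form. Either way two bonds form, C6-C1 rises to a double bond, and C7-C6, C1-C5 and C2-C4 drop to single bonds. The reacting atoms make a ring of six atoms at the transition state. Each pairing comes in an endo and an exo form, which makes four paths. The endo meta path leads to `CO[C@]12CC=C[C@@H](Cl)[C@H]1CCC2=O`, the endo ortho path to `CO[C@]12C(=O)CC[C@H]1CC=C[C@H]2Cl`, the exo ortho path to `CO[C@]12C(=O)CC[C@H]1CC=C[C@@H]2Cl` and the exo meta path to `CO[C@]12CC=C[C@H](Cl)[C@H]1CCC2=O`.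

What would one expect from these structures? The forecaster reasoned that the chlorine on C5 would enrich the remote end C7. It reasoned that the methoxy group would deactivate C2 and leave C4 as the electrophilic end. The ortho pairing should then match C7 with C4, and that match should put both ortho barriers below both meta barriers. The forecaster thought that the endo form should stay below the exo form within each pairing. The forecaster expected that the barriers would rise from the endo ortho path through the exo ortho path and the endo meta path to the exo meta path.

Unless something else is named, an energy here is an electronic energy at ωB97M-V/def2-TZVP on geometries from B3LYP-D3(BJ)/def2-SVP in the gas phase, and a barrier is counted from the separated molecules. On the ordering of the four paths, the blind forecast that the barriers would rise in the order the endo ortho path, the exo ortho path, the endo meta path and the exo meta path holds as far as the calculation tells them apart: in rising order of the barrier in electronic energy above the separated molecules at ωB97M-V/def2-TZVP//B3LYP-D3(BJ)/def2-SVP in the gas phase: the endo ortho path, 19.3 kcal/mol; the exo ortho path, 20.5 kcal/mol, and the endo meta path, 20.6 kcal/mol, and the exo meta path, 21.4 kcal/mol, about the same.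

How do the paths stand against each other in pairs? Take the two ortho paths first. The barrier in electronic energy above the separated molecules at ωB97M-V/def2-TZVP//B3LYP-D3(BJ)/def2-SVP in the gas phase of the endo ortho path lies 1.2 kcal/mol below that of the exo ortho path. The endo ortho path is favoured over the exo ortho path, of the paths computed. Between the two endo paths, the barrier in electronic energy above the separated molecules at ωB97M-V/def2-TZVP//B3LYP-D3(BJ)/def2-SVP in the gas phase of the endo ortho path lies 1.3 kcal/mol below that of the endo meta path. The barrier in electronic energy above the separated molecules at ωB97M-V/def2-TZVP//B3LYP-D3(BJ)/def2-SVP in the gas phase of the exo meta path lies 2.1 kcal/mol above that of the endo ortho path. The series spans a range of 2.1 kcal/mol between the lowest and the highest value of the barrier in electronic energy above the separated molecules at ωB97M-V/def2-TZVP//B3LYP-D3(BJ)/def2-SVP in the gas phase in the series.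

The next question concerns the transition states themselves. The charges are IAO charges and the bond orders are of Wiberg's kind, in the IAO basis, at B3LYP-D3(BJ)/def2-SVP. How far have the forming bonds come? The transition state is early in all four paths. For the endo paths, on average the two forming bonds stand at 34% of their change in bond order at the transition state of the endo meta path, and on average the two forming bonds stand at 32% of their change in bond order at the transition state of the endo ortho path. For the exo paths, on average the two forming bonds stand at 33% of their change in bond order at the transition state of the exo ortho path, and on average the two forming bonds stand at 35% of their change in bond order at the transition state of the exo meta path.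

Which of the two forming bonds has moved on further? In the ortho pairing, at the transition state of the endo ortho path, C7-C4 is further along than C5-C2, and C7-C4 is further along than C5-C2 at the transition state of the exo ortho path. In the meta pairing, C5-C4 is further along than C7-C2 at the transition state of the endo meta path, and at the transition state of the exo meta path, C7-C2 is less advanced than C5-C4. Each transition state also has a synchronicity value. In rising order of the synchronicity at the transition state: the exo ortho path, 0.44, and the endo ortho path, 0.46, about the same; the exo meta path, 0.57, and the endo meta path, 0.58, about the same.

What charges do the reacting carbons carry at these transition states? At the methylene end of the diene, in rising order of the charge on C7 at the transition state: the endo meta path, -0.29 e, and the exo meta path, -0.29 e, about the same; the endo ortho path, -0.25 e, and the exo ortho path, -0.25 e, about the same. At the carbon with the chlorine, in rising order of the charge on C5 at the transition state: the endo ortho path, -0.17 e, and the exo ortho path, -0.17 e, about the same; the endo meta path, -0.11 e, and the exo meta path, -0.11 e, about the same. The ring carbons come next, with a charge of 0.15 e on C2 at the transition state of the endo meta path and a charge of -0.13 e on C4. Beside them stand a charge of 0.14 e on C2 at the transition state of the endo ortho path and a charge of -0.13 e on C4. The calculation also has a charge of 0.16 e on C2 at the transition state of the exo ortho path and a charge of -0.13 e on C4. The remaining pair is a charge of 0.16 e on C2 at the transition state of the exo meta path and a charge of -0.13 e on C4.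

What energy separates each product from the starting pair? The calculation has a reaction energy on the endo meta path of -38.9 kcal/mol in electronic energy between the separate, relaxed molecules of the two sides at ωB97M-V/def2-TZVP//B3LYP-D3(BJ)/def2-SVP in the gas phase. Beside it stands a reaction energy on the endo ortho path of -36.1 kcal/mol in electronic energy between the separate, relaxed molecules of the two sides at ωB97M-V/def2-TZVP//B3LYP-D3(BJ)/def2-SVP in the gas phase. Then comes a reaction energy on the exo ortho path of -38.7 kcal/mol in electronic energy between the separate, relaxed molecules of the two sides at ωB97M-V/def2-TZVP//B3LYP-D3(BJ)/def2-SVP in the gas phase. The fourth product gives a reaction energy on the exo meta path of -39.9 kcal/mol in electronic energy between the separate, relaxed molecules of the two sides at ωB97M-V/def2-TZVP//B3LYP-D3(BJ)/def2-SVP in the gas phase.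

A second set of barriers remains. One entry is a barrier of 11.9 kcal/mol in electronic energy above the separated molecules at B3LYP-D3(BJ)/def2-SVP in the gas phase on the endo meta path. Next comes a barrier of 9.2 kcal/mol in electronic energy above the separated molecules at B3LYP-D3(BJ)/def2-SVP in the gas phase on the endo ortho path. Then there is a barrier of 11.1 kcal/mol in electronic energy above the separated molecules at B3LYP-D3(BJ)/def2-SVP in the gas phase on the exo ortho path. Beside these stands a barrier of 13.3 kcal/mol in electronic energy above the separated molecules at B3LYP-D3(BJ)/def2-SVP in the gas phase on the exo meta path.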